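Bonds to make and break in `C[C:4]1=[CH:6][CH2:2][S:1](=O)(=O)[CH2:10][CH:8]=[C:3]1c1ccc(F)cc1>>C/[C:4]([CH:6]=[CH2:2])=[C:3](\c1ccc(F)cc1)[CH:8]=[CH2:10].O=[S:1]=O`: C2-S1 and C10-S1 break, and no pair of atoms that starts unbonded gets joined.

As drawn, from left to right, this step is a cheletropic loss of sulfur dioxide from a 2,7-dihydrothiepine 1,1-dioxide to a hexa-1,3,5-triene whose middle double bond is cis along the chain. In the triene that forms, the chain runs cis through the middle double bond, so the two other groups on that bond, one of them a methyl group, stand cis to each other; whether the bond is labelled E or Z depends only on the priority ranks of its groups.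

The reactant, `C[C:4]1=[CH:6][CH2:2][S:1](=O)(=O)[CH2:10][CH:8]=[C:3]1c1ccc(F)cc1`, has a seven-membered ring, which runs S1, C2, C6, C4, C3, C8, C10 and back to S1. S1 is a sulfone sulfur: beyond its two ring carbons it carries two oxo oxygens. C2 and C10 are the methylene groups on either side of it, and each is bonded to a ring methine carbon, C2 to C6 and C10 to C8. The other four ring carbons make up a diene: C6-C4 and C3-C8 are drawn double, C4-C3 single. C4 bears a methyl group, C3 a para-fluorophenyl group, and C6 and C8 one hydrogen each.

S1 leaves with its two oxygens as sulfur dioxide, `O=S=O`, bonded to no carbon. On the carbon side, C2-C6 rises to a double bond, C4-C3 rises to a double bond and C8-C10 rises to a double bond, while C6-C4 drops to a single bond and C3-C8 drops to a single bond. What is new in the product, `[CH2:2]=[CH:6]/[C:4](C)=[C:3](\[CH:8]=[CH2:10])c1ccc(F)cc1`, is an open carbon chain: the ring is gone, and C2 and C10 are now terminal methylene ends, each with one carbon neighbour and no sulfur.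

Both barriers count from the reactant at its lowest located minimum, at B3LYP-D3(BJ)/def2-SVP, with geometries and harmonic frequencies of that level, as an ideal gas at 298.15 K and 1 atm; in this class one molecule passes through the saddle point. Zero-point energy, thermal enthalpy and entropy all change on the way up; the first two changes, and minus the temperature times the third, make the electronic barrier a free energy of activation. -4.3 kcal/mol: that is the correction of this step, whose barrier is 22.9 kcal/mol in electronic energy and 18.6 kcal/mol in free energy. 109 of this class's steps give a median correction of -4.0 kcal/mol; their middle four fifths span -4.7 kcal/mol to -3.1 kcal/mol; the step told here lies inside that range. On a further step of the class take 4.0 kcal/mol off the electronic barrier and keep a margin of 0.9 kcal/mol: that held in at least four of five counted steps. Applied here the rule yields 18.9 kcal/mol, the calculation 18.6 kcal/mol; that leaves 0.3 kcal/mol, which is inside the margin. With the geometries unchanged, a better level, ωB97M-V/def2-TZVP, gives this step an electronic barrier of 40.0 kcal/mol.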